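At the saddle point of this step, which has come further, the bond being made or the bond being broken? The step as drawn is `C[N+:7](C)([O-:6])[CH2:9][C:2]#[C:4]C1CCCC1>>C[N:7](C)[O:6][C:4](C1CCCC1)=[C:2]=[CH2:9]`. As drawn, from left to right, this step is a [2,3] shift of propargylamine N-oxides to O-allenyl hydroxylamines.

Start with the left side. N7 carries a formal positive charge, two methyl groups, the methylene carbon C9 and O6, which has a formal negative charge. C9 is joined to C2, and C2 is joined to C4 by a triple bond. C4 bears a cyclopentyl ring. On the right, O6 still sits on N7, and the nitrogen is now neutral. C4 holds O6 and the ring, and C4, C2 and C9 make up an allene. So one bond forms, C4-O6, and one breaks, C9-N7. In the same step, C2-C9 rises to a double bond, and the C4-C2 triple bond ends as a double bond. No hydrogen moves.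

Does the nitrogen let go of C9 first, or does the oxygen reach C4 first? How long are the two bonds at the saddle point, and how far has each come? For what follows, bond orders are Wiberg bond orders in the IAO basis and charges are IAO charges, at B3LYP-D3(BJ)/def2-SVP.

The reactant starts out with a C9-N7 distance of 1.54 Å at the reactant end of the path. The optimised transition state has 2.19 Å for C4-O6 and 2.00 Å for C9-N7 at the transition state. C4-O6 stands at 23% of its change in bond order, and C9-N7 stands at 47% of its change in bond order. At the transition state, C9-N7 is further along than C4-O6, with a synchronicity of 0.66 at the transition state.

What has happened along the carbon chain by then? The optimised structure has a C4-C2 bond order of 2.44 at the transition state and a C2-C9 bond order of 1.34.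

Does the oxygen give up electrons on its way across? The calculation has -0.71 e on O6 at the reactant end of the path against -0.51 e on O6 at the transition state. For the alkyne end, the pair is -0.02 e on C4 at the reactant end of the path against 0.05 e on C4 at the transition state.

Where on the path does this saddle point lie? The transition state is early, and on average the two forming and breaking bonds stand at 35% of their change in bond order at the transition state.

How high is the climb, and where does the step end? Unless the sentence names something else, read every energy as electronic energy at ωB97M-V/def2-TZVP on geometries from B3LYP-D3(BJ)/def2-SVP in the gas phase and every barrier as measured from the minimum at the reactant end of the path. The calculation puts the climb at a barrier that comes to 20.4 kcal/mol above the minimum at the reactant end of the path, in electronic energy at ωB97M-V/def2-TZVP//B3LYP-D3(BJ)/def2-SVP in the gas phase. The step closes with a -15.5 kcal/mol reaction energy between the minima at the two ends of the path, in electronic energy at ωB97M-V/def2-TZVP//B3LYP-D3(BJ)/def2-SVP in the gas phase.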